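Two reactions: `C[SiH:3](C)[CH2:2]/[CH:1]=[CH:6]/C(=O)C(F)(F)F>>C[SiH:3](C)[C@H:6](C(=O)C(F)(F)F)[CH:1]=[CH2:2]` and `CC(C)(C)/[CH:6]=[CH:1]/[CH2:2][SiH:3](C)C>>CC(C)(C)[C@H:6]([SiH:3](C)C)[CH:1]=[CH2:2]`.

The two reactions shown share their class: either one, taken from left to right as drawn, is a 1,3-silyl shift of an allylsilane.

The single change between the two structures is the group on C6: the trifluoroacetyl member has a trifluoroacetyl group there, the tert-butyl member a tert-butyl group. On the left-hand side of each reaction stands an open-chain allylsilane, with a dimethylsilyl group whose silicon, Si3, is bonded to the methylene carbon C2; C2 is bonded to C1, and a trans double bond joins C1 to C6. On the right-hand side stands its isomer, in which Si3 is bonded to C6, and C1 and C2 form a terminal vinyl group. In both reactions the Si3-C6 bond forms and the Si3-C2 bond breaks. C2-C1 rises to a double bond, and C1-C6 drops to a single bond. The changed group is attached directly to C6, an atom whose bonds change, on both sides. On the left-hand side C6 is an alkene carbon bearing that group and one hydrogen; on the right-hand side it bears that group, Si3, C1 and one hydrogen. The atom bonded to C6 is a carbonyl carbon in the trifluoroacetyl member and a quaternary carbon in the tert-butyl member; the rest of each group lies further off.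

The four reaction energies are electronic energies, computed for the gas phase; a reaction energy is, for both members, the difference between the reactant and the product, each at its lowest located minimum, left-hand side subtracted from right-hand side; the same structures, those optimised at B3LYP-D3(BJ)/def2-SVP, are used at both levels; which member has the lower, that is the more negative, reaction energy is said only for differences above 1.0 kcal/mol.

At M06-2X/def2-TZVP, 2.6 kcal/mol is computed as the reaction energy of the trifluoroacetyl member, 4.1 kcal/mol as that of the tert-butyl member; the two differ by 1.5 kcal/mol, with the trifluoroacetyl member the lower.

Taken at ωB97M-V/def2-TZVP, the reaction energy is 2.7 kcal/mol in the trifluoroacetyl member's case and 4.0 kcal/mol in the tert-butyl member's: a difference of 1.3 kcal/mol, and the trifluoroacetyl member lies lower.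

Run the tert-butyl member's reaction forwards and the trifluoroacetyl member's backwards, on paper: the energy of that exchange is the tert-butyl member's reaction energy less the trifluoroacetyl member's.

As the level changes, the trifluoroacetyl member's reaction energy shifts by +0.1 kcal/mol, the tert-butyl member's by -0.1 kcal/mol; the difference reads +1.5 kcal/mol at M06-2X/def2-TZVP and +1.3 kcal/mol at ωB97M-V/def2-TZVP and so changes by 0.2 kcal/mol.

For 245 pairs from 186 reactions of the class, signs aside, the median is 0.5 kcal/mol for a reaction energy's shift and 0.2 kcal/mol for a difference's change, and 0.6 kcal/mol bounds the change in eight pairs out of ten; a lower member can be named at M06-2X/def2-TZVP in 123 pairs: at ωB97M-V/def2-TZVP the same member is lower in 99, the other in none, and the call is too close in 24; this pair is part of that count.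

If the pair is a new one of this class, the difference at M06-2X/def2-TZVP serves as the estimate at ωB97M-V/def2-TZVP, to within 0.6 kcal/mol eight times out of ten; in 99 of the 123 ranked pairs the lower member stays the same; the 0.2 kcal/mol of a difference compares with 0.5 kcal/mol for a reaction energy on its own: at least double; the counts compare one setting with the other and give no verdict on either level.

This pair: a change of 0.2 kcal/mol in the difference, within the 0.6 kcal/mol that covers eight pairs in ten; the trifluoroacetyl member stays the lower member, at M06-2X/def2-TZVP and at ωB97M-V/def2-TZVP.

How often such an estimate holds was counted on some computed cases of the class; for further cases it may hold less often.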